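`Fc1ccc([Se@:8]([CH2:3][CH3:4])=[O:5])cc1`

Three groups sit on the selenium atom Se8 in `Fc1ccc([Se@:8]([CH2:3][CH3:4])=[O:5])cc1>>[CH2:4]=[CH2:3].Fc1ccc([Se:8][OH:5])cc1`: a doubly bonded oxygen O5, an ethyl group attached through its methylene carbon C3, and a benzene ring that carries a fluorine atom para to selenium. As drawn, from left to right, this step is a selenoxide syn elimination.

Which atoms stand next to the reacting selenium? C3 is bonded to Se8 and to C4, and it bears two hydrogens. C4 is the methyl end of the ethyl group; it bears three hydrogens, one of them named H4. Neither carbon carries a substituent or a branch. O5 is bonded to selenium alone and carries no hydrogen in the reactant. Se8 is drawn with a defined configuration, and no atom of the reactant bears a formal charge. The fluorine and the ring atoms carry no labels, and none of their bonds changes.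

Which bonds change? Two bonds break and one forms. The C4-H4 bond breaks, and H4 passes to O5, where the H4-O5 bond forms. The C3-Se8 bond breaks, and the two carbons part from selenium. C4-C3 rises to a double bond, and Se8-O5 drops to a single bond.

What comes out? Two molecules stand on the right: `[CH2:4]=[CH2:3]`, ethene, where C3 and C4 each now bear two hydrogens, and `[OH:5][Se:8]c1ccc(F)cc1`, where Se8 bears the ring and O5, and O5 bears the former H4.

Geometries from B3LYP-D3(BJ)/def2-SVP; on them electronic energies in the gas phase, barriers from the reactant at its lowest located minimum. At M06-2X/def2-TZVP this step's barrier is 26.0 kcal/mol, at ωB97M-V/def2-TZVP 26.9 kcal/mol: a move by +0.9 kcal/mol. The class's own record, 35 steps computed alike: a median move of +0.9 kcal/mol, eight of ten from +0.4 kcal/mol to +1.1 kcal/mol: this step lies inside that span. Add the class's median to a barrier at M06-2X/def2-TZVP: in eight of ten or more of these steps the sum lay within 0.5 kcal/mol of the barrier at ωB97M-V/def2-TZVP; on a next step of the class allow for as much. On this step itself 26.0 kcal/mol with the median added gives 26.9 kcal/mol, 0.0 kcal/mol from the 26.9 kcal/mol at ωB97M-V/def2-TZVP: within that allowance; with nothing added the two barriers lie 0.9 kcal/mol apart; this step is itself among the 35 steps counted.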